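At the reactant end of the path no bond has started to change. The two molecules there are the alkyne `C[C:9]#[CH:6]` and the sulfenic acid `COC(=O)c1ccc([S:4][OH:3])cc1`. In the alkyne, C9 carries the methyl group, C6 carries the terminal hydrogen, and the two carbons share a triple bond. In the acid, S4 is bonded to a benzene ring that has a methyl ester group at the para position, and O3 is bonded to S4 and to H3. The reaction as drawn is `C[C:9]#[CH:6].COC(=O)c1ccc([S:4][OH:3])cc1>>COC(=O)c1ccc([S@@:4]([C:9](C)=[CH2:6])=[O:3])cc1`. The step drawn here, read from left to right, is a syn addition of a sulfenic acid to an alkyne over five centres, giving the vinyl sulfoxide.

Reading the two sides against each other shows which bonds change. O3-H3 breaks. C6-H3 forms, and C6 then bears two hydrogens. C9-S4 forms, and C9 then bears the methyl group, S4 and a double bond to C6. S4 keeps its benzene ring and O3, which is drawn doubly bonded on the right-hand side. Two bonds form and one breaks, all among the atoms S4, O3, H3, C6 and C9.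

Throughout, the level is B3LYP-D3(BJ)/def2-SVP in the gas phase, the energies are given in electronic energy and a barrier is counted from the complex of the two partners, unless something else is named. Here, charges are IAO charges and bond orders are Wiberg bond orders in the IAO basis. The atoms to watch are H3, O3, C6, C9 and S4. At 26% of the stretch of the path in which the bonds change, the electronic energy at B3LYP-D3(BJ)/def2-SVP in the gas phase is 13.1 kcal/mol above the complex of the two partners, with C6-H3 at 1.66 Å (bond order 0.16), C9-S4 at 2.57 Å (0.14), O3-H3 at 1.02 Å (0.70). Where on the path does the transition state lie? The transition state is reached at 43% of the stretch of the path in which the bonds change. The climb to it is a 17.6 kcal/mol barrier in electronic energy above the complex of the two partners at B3LYP-D3(BJ)/def2-SVP in the gas phase. Beside that figure stands a 21.5 kcal/mol barrier in electronic energy above the complex of the two partners at ωB97M-V/def2-TZVP//B3LYP-D3(BJ)/def2-SVP in the gas phase. How far have the three bonds come at the transition state? The three forming and breaking bonds have made 42% of their change in bond order at the transition state, on average: by that measure (under 40% early, over 60% late) it is central; where it lies on the way, in per cent of the stretch, is another measure. The path runs in one stage. Do O3-H3 and C6-H3 change together or one after the other? Along the path O3-H3 and C6-H3 change together. And where does C9-S4 reach the midpoint of its change? C9-S4 reaches half of its change at 49% of the stretch of the path in which the bonds change.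

Beyond the transition state, the atoms to watch are H3 and the pair C9 and S4. At 50% of the stretch of the path in which the bonds change, the electronic energy at B3LYP-D3(BJ)/def2-SVP in the gas phase is 15.7 kcal/mol above the complex of the two partners, with C6-H3 at 1.21 Å (bond order 0.63), C9-S4 at 2.43 Å (0.42), O3-H3 at 1.41 Å (0.27). At 50% of that stretch the path is not yet at its end: the energy there lies 28.7 kcal/mol above the minimum at the product end of the path. The step comes with a reaction energy that comes to -13.0 kcal/mol in electronic energy between the minima at the two ends of the path at B3LYP-D3(BJ)/def2-SVP in the gas phase.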